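How high is the barrier for this step? The drawing gives it: `[Pd:4]([Br:2])([CH2:1][CH2:6]c1c(cc(cc1)C(F)(F)F)NC(c1oc(cc1)[N+]([O-])=O)=O)<-[P:3](c1ccccc1)(c1ccccc1)c1ccccc1>>[PdH:4]<-1(<-[P:3](c2ccccc2)(c2ccccc2)c2ccccc2)([Br:2])<-[CH:6](=[CH2:1]1)c1ccc(C(F)(F)F)cc1NC(c1ccc(o1)[N+](=O)[O-])=O`. The change drawn is a beta-hydride elimination at palladium. Pd4 is bonded to C1, and C1 to C6, which carries H6 and a benzene ring bearing a trifluoromethyl group and an amide of nitrofuran. Both geometries and energies were taken from OrbMol v2, which is a neural network potential. At the start Pd4 bears triphenylphosphine and bromide. At the start H6 and C6 are held by Pd4 in an agostic contact that is not drawn. In the drawing Pd4-H6 forms while C6-H6 breaks; C6 joins Pd4 as part of the bound alkene. At the start C1 stands across Pd4 from P3, at the end the former H6 from Br2, and no rearranged form was calculated. A blind forecast came first; it saw a note on the starting form, the drawing and the kind of step, and no number.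

The forecaster began from the agostic start, reasoning that no ligand had to leave or rotate and that only a short slide of H6 from carbon to metal remained, which pointed to a small barrier. It judged the start destabilised, with C1 opposite the phosphine setting strong donors in competition, a tension eased as C1 became part of a weaker alkene donor, and it placed the developing hydride comfortably opposite the weak bromide. It took the aryl group on C6 to weaken the benzylic bond and to reward breaking it, the new alkene gaining conjugation with the ring. The withdrawing trifluoromethyl and nitrofuroyl amide groups, it thought, made C6 less hydridic but were remote, while the neutral metal with bromide kept the agostic contact moderate and the barrier above vanishing. It pictured the product, a hydride holding the styrene side-on, as slightly uphill of the start, a carbon-hydrogen bond having been traded for a metal-hydride bond and a held alkene. It placed the saddle late, with Pd4-H6 nearly formed and C6-H6 well stretched.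

The energies settle the question first. OrbMol v2 imitates ωB97M-V/def2-TZVPD, and a small network trained at that level on similar steps corrected its electronic energies. The electronic energies include no zero-point energy, and a hydrogen moves in this step. Energies are gas-phase electronic energy, measured from the starting form. The calculation locates a saddle point 1.5 kcal/mol above the start. The path started from one starting conformer. The forecast of 5.0 kcal/mol for the barrier ended up 3.5 kcal/mol too high. The step ends 1.2 kcal/mol below its start, and for end minus start the guess came to 2.0 kcal/mol, 3.2 kcal/mol too high. One barrier of the step, forward or back, lies near the method's error.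

The atoms around Pd4 complete the account. C6-H6 is 1.22 Å in the starting form and 1.65 Å at the top of the barrier; on C6-H6 at the saddle point the forecaster named 1.45 Å, which is 0.20 Å too short. Pd4-H6 moves from 1.56 Å at the top of the barrier to 1.52 Å in the final form; for Pd4-H6 at the transition state the forecast came to 1.60 Å, 0.04 Å too long. Pd4-C6 is 2.29 Å in the starting form and 2.26 Å at the top of the barrier. At the top of the barrier Pd4-C1 reads 2.14 Å; it is 2.02 Å in the starting form and 2.31 Å in the final form. In the starting form C1-C6 is 1.48 Å, at the top of the barrier 1.41 Å, in the final form 1.36 Å. At the top of the barrier Pd4-P3 comes to 2.31 Å; it is 2.37 Å in the starting form and 2.26 Å in the final form. At the top of the barrier Pd4-Br2 measures 2.49 Å; it is 2.44 Å in the starting form and 2.53 Å in the final form. In the starting form the angle C1-Pd4-Br2 is 94°, at the top of the barrier 93°, in the final form 83°.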